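`CC(=O)c1ccc(/[CH:3]=[CH:1]\[CH2:9][SiH3:6])cc1`

Si6-C3 forms and Si6-C9 breaks, C9-C1 rises to a double bond, and C1-C3 drops to a single bond. The reaction as drawn: `CC(=O)c1ccc(/[CH:3]=[CH:1]\[CH2:9][SiH3:6])cc1>>CC(=O)c1ccc([C@H:3]([CH:1]=[CH2:9])[SiH3:6])cc1`.

The reactant is `CC(=O)c1ccc(/[CH:3]=[CH:1]\[CH2:9][SiH3:6])cc1`, a benzene ring with two substituents para to each other. One is an acetyl group. The other is a chain of three carbons, attached to the ring through C3. C3 carries one hydrogen and is doubly bonded to C1. C1 carries one hydrogen and is joined to C9. C9 is a methylene carbon, and it holds the silyl group. The silicon of that group, Si6, has three hydrogens, and C9 is its only carbon neighbour. The double bond is drawn cis: the aryl ring on C3 and C9 on C1 stand on the same side of it.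

Neighbours of the reacting atoms, for later reference: the aryl ring sits on C3, and C1 and C9 carry only hydrogens apart from their chain partners and, for C9, the silyl group. The acetyl group stands on the ring carbon para to the one bearing C3, and none of its atoms belongs to a bond that changes.

The product is `CC(=O)c1ccc([C@H:3]([CH:1]=[CH2:9])[SiH3:6])cc1`. C3 now bears four different groups: a hydrogen, the aryl ring, the silyl group with its three hydrogens intact, and a vinyl group made of C1 and C9. C3 is therefore a stereocentre, drawn here as one enantiomer. C9 is the terminal methylene of the vinyl group, with its two hydrogens and no silicon. The acetyl group and the ring are unchanged, and the acetyl group stays para to the carbon bearing C3.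

For this reaction's class there is a card, counted over 33 reactions that we computed ourselves; as drawn, each is a 1,3-silyl shift of an allylsilane, and each has a path that joins its two ends; all of them start from an (E)- or (Z)-3-substituted allylsilane with three hydrogens on silicon, an (E)-3-substituted allyldimethylsilane, or an (E)-crotylsilane with two hydrogens and an aryl or tert-butyl group on silicon; this reaction, of which the same holds, is not among them. The level is ωB97M-V/def2-TZVP//B3LYP-D3(BJ)/def2-SVP in the gas phase, the energies are electronic, and a barrier counts from the minimum at the reactant end of the path. From 45.4 kcal/mol to 49.9 kcal/mol run the middle eight tenths of the card's barriers; their median, 47.1 kcal/mol, is what the card estimates for this reaction. As an estimate for a member left out, the median of the others has a mean absolute error of 1.8 kcal/mol; for 76% of the members it lies within two kcal/mol. For this reaction the calculation gives a barrier of 47.1 kcal/mol. That lies inside the span of the card's middle eight tenths. The estimate came out exactly right, to the tenth; the card's mean error is 1.8 kcal/mol. At the saddle point, Si6-C3 measures 2.29 Å to 2.40 Å in eight of ten of the card's reactions; the estimate, their median, is 2.36 Å, the calculated length 2.41 Å, 0.05 Å apart; Si6-C9 measures 2.33 Å to 2.49 Å in eight of ten of the card's reactions; the estimate, their median, is 2.37 Å, the calculated length 2.43 Å, 0.06 Å apart. The saddle point is central, judged by how far the bond changes have come.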